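Let us begin with what is drawn on the board. In `O=C1CC[N+:3](=[CH2:9])[N-:1]1` the methylene carbon C9 is double-bonded to the ring nitrogen N3, which carries the positive charge, and N3 is bonded to N1, which carries the negative charge and stands next to the ring carbonyl. In `C/[CH:8]=[CH:6]\OC(F)(F)F` C8 carries a methyl group and C6 carries a trifluoromethoxy group, cis to each other. The whole step reads `O=C1CC[N+:3](=[CH2:9])[N-:1]1.C/[CH:8]=[CH:6]\OC(F)(F)F>>C[C@@H:8]1[N:1]2C(=O)CC[N:3]2[CH2:9][C@@H:6]1OC(F)(F)F`. Two bonds form, C9-C6 and N1-C8. C9-N3 drops to a single bond, and C6-C8 drops to a single bond. The product `C[C@H]1[C@@H](OC(F)(F)F)CN2CCC(=O)N12` has a new five-membered ring fused to the old one.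

As drawn, from left to right, this step is a 1,3-dipolar cycloaddition of an azomethine imine to an alkene.

From the structures one would expect the oxygen on C6 to donate into the double bond. The forecaster reasoned that the three fluorines would damp that donation. It expected a weak nucleophile as a result. The forecaster expected a barrier above that of a terminal alkene, given the cis placement of the two groups and the weakened donation. The forecaster judged the dipole to be fairly stabilised, and it expected that to limit the energy released. It thought the new ring would carry no serious penalty, and it expected the reaction to release energy.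

Now we need a convention for the numbers: energies are given in electronic energy at ωB97M-V/def2-TZVP//B3LYP-D3(BJ)/def2-SVP in the gas phase and a barrier is counted from the separated molecules, unless something else is named. For this saddle point the calculation gives a 10.2 kcal/mol barrier in electronic energy above the separated molecules at ωB97M-V/def2-TZVP//B3LYP-D3(BJ)/def2-SVP in the gas phase. On the climb itself, the blind forecast of 18.0 kcal/mol for the barrier in electronic energy above the separated molecules at ωB97M-V/def2-TZVP//B3LYP-D3(BJ)/def2-SVP in the gas phase came out 7.8 kcal/mol too high.

Let us walk through the kinds of energy. With zero-point energy we reach an 11.6 kcal/mol barrier in electronic energy with zero-point energy above the separated molecules at ωB97M-V/def2-TZVP//B3LYP-D3(BJ)/def2-SVP in the gas phase. Enthalpy brings a 10.9 kcal/mol barrier in enthalpy above the separated molecules at ωB97M-V/def2-TZVP//B3LYP-D3(BJ)/def2-SVP in the gas phase. The free energy of activation is the difference in free energy between the saddle point and the separated molecules at a chosen standard state. The harmonic treatment yields a 25.6 kcal/mol barrier in free energy (harmonic, 1 atm) above the separated molecules at ωB97M-V/def2-TZVP//B3LYP-D3(BJ)/def2-SVP in the gas phase. Treating the low modes differently yields a 25.9 kcal/mol barrier in free energy (low modes after Grimme, 1 atm) above the separated molecules at ωB97M-V/def2-TZVP//B3LYP-D3(BJ)/def2-SVP in the gas phase. Changing the standard state brings us to a 23.7 kcal/mol barrier in free energy (harmonic, 1 M) above the separated molecules at ωB97M-V/def2-TZVP//B3LYP-D3(BJ)/def2-SVP in the gas phase. The low-mode counterpart stands at a 24.0 kcal/mol barrier in free energy (low modes after Grimme, 1 M) above the separated molecules at ωB97M-V/def2-TZVP//B3LYP-D3(BJ)/def2-SVP in the gas phase.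

Now we keep the geometries and change the method: with the saddle point and the minima on both sides kept as optimised at B3LYP-D3(BJ)/def2-SVP, the barrier in electronic energy above the separated molecules in the gas phase comes to 5.3 kcal/mol at B3LYP-D3(BJ)/def2-SVP, 5.2 kcal/mol at B3LYP-D3(BJ)/6-31G(d), 11.4 kcal/mol at M06-2X/def2-TZVP, 12.5 kcal/mol at ωB97X-D/def2-TZVP and 10.2 kcal/mol at ωB97M-V/def2-TZVP. Set against the method of the geometries, going from B3LYP-D3(BJ)/def2-SVP to B3LYP-D3(BJ)/6-31G(d)//B3LYP-D3(BJ)/def2-SVP, in electronic energy in the gas phase, moves the barrier, counted from the separated molecules, by 0.1 kcal/mol: the two values count as about the same. Next, going from B3LYP-D3(BJ)/def2-SVP to M06-2X/def2-TZVP//B3LYP-D3(BJ)/def2-SVP, in electronic energy in the gas phase, raises the barrier, counted from the separated molecules, by 6.1 kcal/mol. Then going from B3LYP-D3(BJ)/def2-SVP to ωB97X-D/def2-TZVP//B3LYP-D3(BJ)/def2-SVP, in electronic energy in the gas phase, raises the barrier, counted from the separated molecules, by 7.2 kcal/mol.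

Now to where the step leads. The path shows a -35.9 kcal/mol reaction energy in electronic energy between the minima at the two ends of the path at ωB97M-V/def2-TZVP//B3LYP-D3(BJ)/def2-SVP in the gas phase. The same path shows a -31.0 kcal/mol reaction energy in electronic energy between the minima at the two ends of the path at B3LYP-D3(BJ)/def2-SVP in the gas phase. The two sides show a -44.6 kcal/mol reaction energy in electronic energy between the separate, relaxed molecules of the two sides at ωB97M-V/def2-TZVP//B3LYP-D3(BJ)/def2-SVP in the gas phase. The blind forecast of -33.0 kcal/mol for the reaction energy in electronic energy between the separate, relaxed molecules of the two sides at ωB97M-V/def2-TZVP//B3LYP-D3(BJ)/def2-SVP in the gas phase came out 11.6 kcal/mol too high.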